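`O=[C:7]=[CH:4]Cl.CCOC[CH:9]=[O:2]>>CCOC[C@@H:9]1[C@@H:4](Cl)[C:7](=O)[O:2]1`

`O=[C:7]=[CH:4]F.CCOC[CH:9]=[O:2]>>CCOC[C@H:9]1[C@H:4](F)[C:7](=O)[O:2]1`

The pair shown is made of two reactions of a single class: each time, from left to right as drawn, a [2+2] cycloaddition of a ketene with a carbonyl compound to a beta-lactone.

The chloro member and the fluoro member have the same aldehyde on the left-hand side: an acetaldehyde with an ethoxy group on its methyl carbon, C9 being its carbonyl carbon and O2 its carbonyl oxygen. Beside the aldehyde stands a ketene in each case, with C7 as the carbon that bears the oxygen and C4 as the carbon that bears one hydrogen and the halogen. The right-hand side of each reaction is one molecule built on a four-membered lactone ring. That ring runs from C4 through C7 and O2 to C9 and closes back onto C4. Two bonds form: C4-C9 joins the ketene to the aldehyde carbon, and C7-O2 joins the ketene to the aldehyde oxygen. C4-C7 drops to a single bond, and C9-O2 drops to a single bond. One group differs between the two reactions: the chloro member carries chlorine and the fluoro member carries fluorine. On the left-hand side the halogen sits on C4 of the ketene, and on the right-hand side it sits on C4 of the ring, so on each side it stands directly on an atom whose bonds change.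

Lower means more negative or less positive, and a lower member is named only where the two differ by more than 1.0 kcal/mol; one definition serves both members: right-hand side less left-hand side, taken between the separate, relaxed molecules of the two sides; the four numbers rest on the structures optimised at B3LYP-D3(BJ)/def2-SVP; what is compared throughout is the electronic reaction energy in the gas phase.

The chloro member's reaction energy at B3LYP-D3(BJ)/def2-SVP amounts to -39.6 kcal/mol, the fluoro member's to -46.2 kcal/mol; the fluoro member's reaction energy is the lower of the two, by 6.6 kcal/mol.

Taken at B3LYP-D3(BJ)/def2-TZVP, the reaction energy is -33.0 kcal/mol in the chloro member's case and -39.5 kcal/mol in the fluoro member's, so that the fluoro member lies 6.5 kcal/mol lower.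

Subtracting the chloro member's reaction energy from the fluoro member's gives the energy of a formal exchange: the fluoro member's reaction forwards, the chloro member's backwards.

Between B3LYP-D3(BJ)/def2-SVP and B3LYP-D3(BJ)/def2-TZVP the shifts in reaction energy are +6.6 kcal/mol for the chloro member, +6.7 kcal/mol for the fluoro member; that takes the difference from -6.6 kcal/mol to -6.5 kcal/mol: a change of 0.1 kcal/mol.

From 357 reactions of this class 461 pairs were formed and counted: signs aside, the median is 6.2 kcal/mol for a reaction energy's shift and 0.4 kcal/mol for a difference's change, and 1.1 kcal/mol bounds the change in eight pairs out of ten; of 393 pairs with a lower member at B3LYP-D3(BJ)/def2-SVP, that member is still the lower at B3LYP-D3(BJ)/def2-TZVP in 382, the other one in none, and the call is too close in 11; this pair is one of the pairs counted for the class.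

On a further pair from this class, take the difference as it stands at B3LYP-D3(BJ)/def2-SVP and use that value at B3LYP-D3(BJ)/def2-TZVP: eight pairs out of ten stay within 1.1 kcal/mol; in 382 of the 393 ranked pairs the lower member stays the same; for a single reaction energy the median shift is 6.2 kcal/mol: at least twice a difference's 0.4 kcal/mol; agreement between the two settings is counted; the accuracy of either level is a separate matter.

For this pair the rule is off by 0.1 kcal/mol, a miss within the 1.1 kcal/mol that covers eight pairs in ten; the ranking is the same both times: the fluoro member lies lower at B3LYP-D3(BJ)/def2-SVP and at B3LYP-D3(BJ)/def2-TZVP.

How often such an estimate holds was counted on some computed cases of the class; for further cases it may hold less often.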